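Which bonds change in the step `CC[C:8](=[CH2:7])[CH2:6][S@+:9](C)[CH-:4]C(=O)OC>>CC[C:8]([CH2:7][C@@H:4](C(=O)OC)[S:9]C)=[CH2:6]`, and what is its barrier? C7-C4 must form and C6-S9 must break. The step drawn here, read from left to right, is a [2,3]-sigmatropic rearrangement of an allylic sulfonium or ammonium ylide. The reacting atoms form the chain C4, S9, C6, C8, C7 in the reactant. S9 has a positive formal charge, is a stereocentre as drawn and has three carbon neighbours: a methyl group, the methylene carbon C6 and C4. C4 has a negative formal charge and bears one hydrogen and a methyl ester group. C6 is bonded to C8, and C8 bears an ethyl group and a double bond to the methylene end C7. C7-C8 drops to a single bond, and C8-C6 rises to a double bond. In the product, which has no formal charges, C7-C4 is the new bond. C4 now bears a hydrogen, the methyl ester group, S9 and C7, and it is a stereocentre as drawn. S9 is a neutral sulfur bonded to C4 and its methyl group, and C6 is the methylene end of the new double bond to C8. Both barriers start from the reactant at its lowest located minimum; B3LYP-D3(BJ)/def2-SVP, gas phase, is the level of geometries, harmonic frequencies and energies alike; in this class one molecule passes through the saddle point. The zero-point energy is the vibrational energy left at absolute zero; the saddle point's share less the starting point's is added to the electronic barrier. A barrier of 7.6 kcal/mol with zero-point energy stands beside this step's electronic barrier of 8.7 kcal/mol: the correction is -1.1 kcal/mol. -0.9 kcal/mol is the median correction over 67 of the class's steps, and -1.5 kcal/mol to -0.6 kcal/mol holds four in five of them; the step told here lies inside that range. With 0.9 kcal/mol taken off, the electronic barrier met the barrier with zero-point energy within 0.6 kcal/mol in at least four of five counted steps; the same serves for a further step of the class. Here: 8.7 kcal/mol less 0.9 kcal/mol leaves 7.8 kcal/mol, against 7.6 kcal/mol computed: 0.2 kcal/mol apart, inside the margin.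

How often such an estimate holds was counted on some computed cases of the class; for further cases it may hold less often.

This step's electronic barrier is better taken from ωB97M-V/def2-TZVP, which on the same geometries gives 18.6 kcal/mol.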